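How high is the barrier of this step, and which of its several possible numbers should I quote?

Start with the drawing: `COC(=O)[C@]1(CO)C[C@H:3]2[CH:4]=[CH:8][C@@H:6]1[C:1](=O)[O:9]2>>O=[C:1]=[O:9].COC(=O)[C@]1(CO)C[CH:3]=[CH:4][CH:8]=[CH:6]1`. C3 carries the ring oxygen O9, and C6 carries the carbonyl carbon C1, so O9 and C1 form a bridge across the six-membered ring. C4 and C8 share the ring double bond, and they stand next to C3 and C6. The ring carbon joined to C6 carries the ester group and the hydroxymethyl group. C6-C1 breaks and C3-O9 breaks. C4-C3 rises to a double bond, C6-C8 rises to a double bond, C8-C4 drops to a single bond, and O9-C1 gains double-bond character.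

As drawn, from left to right, this step is a retro-Diels-Alder loss of carbon dioxide from the bicyclic adduct of a 2-pyrone and an alkene.

From these structures one would expect the ester and hydroxymethyl groups to matter only modestly. The forecaster reasoned that the departing fragment should carry the step. It reasoned that moderately elevated temperature should suffice. The forecaster argued that a stable linear molecule and a conjugated diene should clearly outweigh two sigma bonds and an isolated double bond.

One convention comes first: barriers are counted from the reactant at its lowest located minimum; unless something else is named they are given in electronic energy, in the gas phase, at ωB97M-V/def2-TZVP//B3LYP-D3(BJ)/def2-SVP. For the bare saddle point, the calculation arrives at a barrier in electronic energy above the reactant at its lowest located minimum at ωB97M-V/def2-TZVP//B3LYP-D3(BJ)/def2-SVP in the gas phase that comes to 41.2 kcal/mol. The blind forecast of 32.0 kcal/mol for the barrier in electronic energy above the reactant at its lowest located minimum at ωB97M-V/def2-TZVP//B3LYP-D3(BJ)/def2-SVP in the gas phase was 9.2 kcal/mol too low.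

Now walk through the kinds of energy, one at a time. Adding the zero-point term brings us to a barrier in electronic energy with zero-point energy above the reactant at its lowest located minimum at ωB97M-V/def2-TZVP//B3LYP-D3(BJ)/def2-SVP in the gas phase that comes to 38.1 kcal/mol. The next kind along gives a barrier in enthalpy above the reactant at its lowest located minimum at ωB97M-V/def2-TZVP//B3LYP-D3(BJ)/def2-SVP in the gas phase that comes to 38.7 kcal/mol.

The free energy of activation is the Gibbs free energy gap between the saddle point and the reactant, the quantity that enters the rate constant of transition-state theory.

The harmonic treatment yields a barrier in free energy (harmonic, 1 atm) above the reactant at its lowest located minimum at ωB97M-V/def2-TZVP//B3LYP-D3(BJ)/def2-SVP in the gas phase that comes to 37.3 kcal/mol. Changing the standard state yields a barrier in free energy (harmonic, 1 M) above the reactant at its lowest located minimum at ωB97M-V/def2-TZVP//B3LYP-D3(BJ)/def2-SVP in the gas phase that comes to 37.3 kcal/mol. Treating the low modes separately, we reach a barrier in free energy (low modes after Grimme, 1 atm) above the reactant at its lowest located minimum at ωB97M-V/def2-TZVP//B3LYP-D3(BJ)/def2-SVP in the gas phase that comes to 37.4 kcal/mol, and its partner for the other standard state is a barrier in free energy (low modes after Grimme, 1 M) above the reactant at its lowest located minimum at ωB97M-V/def2-TZVP//B3LYP-D3(BJ)/def2-SVP in the gas phase that comes to 37.4 kcal/mol.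

You should also ask where the count begins. A second starting point exists, and from it the calculation reaches a barrier in electronic energy above the minimum at the reactant end of the path at ωB97M-V/def2-TZVP//B3LYP-D3(BJ)/def2-SVP in the gas phase that comes to 36.8 kcal/mol.

Finally, consider where the step leads. The path ends with a -7.9 kcal/mol reaction energy in electronic energy between the minima at the two ends of the path at ωB97M-V/def2-TZVP//B3LYP-D3(BJ)/def2-SVP in the gas phase. The geometry calculation has a -10.2 kcal/mol reaction energy in electronic energy between the minima at the two ends of the path at B3LYP-D3(BJ)/def2-SVP in the gas phase. The relaxed fragments show a 0.0 kcal/mol reaction energy in electronic energy between the separate, relaxed molecules of the two sides at ωB97M-V/def2-TZVP//B3LYP-D3(BJ)/def2-SVP in the gas phase. The blind forecast of -18.0 kcal/mol for the reaction energy in electronic energy between the separate, relaxed molecules of the two sides at ωB97M-V/def2-TZVP//B3LYP-D3(BJ)/def2-SVP in the gas phase was 18.0 kcal/mol too low.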